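`C[C:9]#[N+:8][CH-:10]/[C:2](C)=[C:1](/C1CCC1)[CH3:4]`

The bonds to be made and broken, H4-C9 and H4-C4 respectively, are read off the reaction as drawn: `C[C:9]#[N+:8][CH-:10]/[C:2](C)=[C:1](/C1CCC1)[CH3:4]>>C/[CH:9]=[N:8]/[CH:10]=[C:2](/C)[C:1](C1CCC1)=[CH2:4]`.

As drawn, from left to right, this step is a [1,6] shift of hydrogen from a methyl group, cis to the dipole on the far carbon of the vinyl group, to the nitrile carbon of a C-vinyl nitrile ylide, giving a 2-azatriene.

The reactant carries a formal positive charge on N8 and a formal negative charge on C10. N8 is triply bonded to C9, which bears a methyl group and no hydrogen. C10 bears one hydrogen and is singly bonded to C2. C2 bears a methyl group and is doubly bonded to C1. C1 bears a cyclobutyl group and the methyl carbon C4, and H4 is one of the three hydrogens on C4. C4 and C9 are the two ends of an open chain of six heavy atoms: C4, C1, C2, C10, N8, C9. In the product, C4-C1 rises to a double bond, C1-C2 drops to a single bond and C2-C10 rises to a double bond. C4 is now a methylene end, C9 bears the former H4 and a methyl group and is doubly bonded to N8, and both formal charges are gone.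

Harmonic frequencies, geometries and energies all come from B3LYP-D3(BJ)/def2-SVP, gas phase; both barriers are heights above the reactant at its lowest located minimum; throughout this class one molecule passes through the saddle point. The zero-point energy is the vibrational energy left at absolute zero; the saddle point's share less the starting point's is added to the electronic barrier. A correction of -2.2 kcal/mol leads from this step's barrier of 12.0 kcal/mol in electronic energy to 9.8 kcal/mol with zero-point energy. With 166 of the class's steps counted the median correction is -2.2 kcal/mol; four in five range from -2.5 kcal/mol to -2.0 kcal/mol; the step told here lies inside that range. On a further step of the class take 2.2 kcal/mol off the electronic barrier and keep a margin of 0.3 kcal/mol: that held in at least four of five counted steps. On this step the rule predicts 9.8 kcal/mol, the calculation finds 9.8 kcal/mol, 0.0 kcal/mol away, inside the margin.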